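The reactant `C1COC(S[C:3]([O:8][CH2:6][CH:9]=[CH2:1])=[S:2])O1` has three atoms on the central carbon C3: O8 by a single bond, S2 by a double bond, and a further sulfur atom by a single bond. That sulfur links C3 to the carbon that lies between the two oxygen atoms of a five-membered ring. O8 bears the allyl chain, in which the methylene carbon C6 is joined to the methine carbon C9, and C9 is doubly bonded to the terminal methylene carbon C1. The product as drawn is `C1COC(S[C:3](=[O:8])[S:2][CH2:1][CH:9]=[CH2:6])O1`. As drawn, from left to right, this step is a concerted [3,3] rearrangement of an O-allylic thiono compound to the S-allylic thiolo compound. The new bond S2-C1 forms and O8-C6 breaks. C3-O8 rises to a double bond and S2-C3 drops to a single bond. Along the chain, C6-C9 rises to a double bond and C9-C1 drops to a single bond. At the saddle point the reacting atoms form a ring of six atoms, in a boat. In the product, C3 bears a doubly bonded O8 and two sulfur atoms, S2 bears the allyl chain through C1, and C6 is the new terminal methylene carbon. Gas phase, electronic energies, barriers from the reactant at its lowest located minimum; the geometries come from B3LYP-D3(BJ)/def2-SVP. Between M06-2X/def2-TZVP and ωB97M-V/def2-TZVP this step's barrier moves by -1.4 kcal/mol: from 30.5 kcal/mol to 29.1 kcal/mol. Among the 201 steps of its class computed alike the median move is -1.1 kcal/mol; between -1.5 kcal/mol and -0.6 kcal/mol lie eight of ten: this step lies inside that span. For a next step of this class computed alike, add the class's median to its barrier at M06-2X/def2-TZVP and allow 0.5 kcal/mol either way for the barrier at ωB97M-V/def2-TZVP: in the class itself that held for eight of ten or more of the steps. This step's own barriers, 30.5 kcal/mol at M06-2X/def2-TZVP and 29.1 kcal/mol at ωB97M-V/def2-TZVP, differ by 1.4 kcal/mol; the sum with the median, 29.4 kcal/mol, is 0.3 kcal/mol off, within the allowance. None of the 201 steps counted is this step.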